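How high is the barrier for this step? Let us read the drawing first and come to the number afterwards.

`[Rh+2:6]<-1<-2<-3<-4(<-[n:1]5c(nc(cc5)/N=C/C(C#N)=C(\OCC)O)-c5ccnc[cH:3]5)(<-[cH-]5[cH]4[cH]3[cH]2[cH]15)[O:2]C(=[O:5])C>>[Rh+2:6]<-1<-2<-3<-45(<-[n:1]6c(nc(cc6)/N=C/C(=C(/O)OCC)C#N)-c6ccnc[c:3]65)(<-[cH]5[cH]1[cH-]4[cH]2[cH]35)<-[O:2]=C([OH:5])C`

The structures and energies were produced by a neural network potential, OrbMol v2. An arrow in the drawing marks a ligand atom that lends electrons to the metal, and arrows from neighbouring carbons stand together for one side-on hold. The ligands of Rh6 at the start include cyclopentadienyl and acetate. In the acetate, O2 sits on the metal and O5 stands free. N1 holds the metal too. It belongs to a six-membered ring with two nitrogens, and that ring carries a second six-membered ring, with one nitrogen, which bears C3 and H3. The ring with N1 also carries a chain: an imine nitrogen, then the imine CH, then a carbon with a nitrile group, then an enol carbon with hydroxyl and ethoxy groups. That chain stands apart from the atoms that move.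

Which bonds change? By the drawing, Rh6-C3 and H3-O5 form, and C3-H3 breaks. In kind, the step is a metalation of an aromatic carbon by rhodium, with the proton passed to a bound carboxylate. In the end drawing, Rh6, N1, C3 and the two ring carbons that join the rings form a five-membered ring, and the acetate has become acetic acid, held on the metal through O2.

The drawing leaves some questions open. Where does C3 stand before anything moves? At the start C3 touches Rh6, a contact that is not drawn. Where does the opening of the chelate belong? Opening the carboxylate chelate comes before this step and is not in the barrier. What is the total charge, and is a counterion present? The whole holds one positive charge overall, and no counterion was included. The other steps of the cycle were left out.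

Now take the shape at the three points, beginning with the new bond to the metal. At the transition state Rh6-C3 measures 2.20 Å; it is 2.49 Å at the start and 2.02 Å at the end. Then follow the hydrogen on its way from carbon to oxygen. C3-H3 passes from 1.09 Å at the start to 1.27 Å in the transition state. H3-O5 is 1.41 Å at the transition state and 0.98 Å at the end. At the saddle point the angle C3-H3-O5 comes to 166°. What do the other bonds to the metal do meanwhile? Rh6-N1 stays at 2.08 Å throughout. Rh6-O2 is 2.06 Å in the transition state, against 2.02 Å at the start and 2.14 Å at the end. Two angles give the frame around Rh6. At the saddle point the angle N1-Rh6-C3 is 77°, at the end 79°. The angle O2-Rh6-C3 measures 102° at the transition state.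

Last come the energies. OrbMol v2 imitates ωB97M-V/def2-TZVPD, and a small network taught at that level on like steps corrected its electronic energies. Electronic energies contain no zero-point energy, while a hydrogen moves in this step. The scale is gas-phase electronic energy, from the first minimum. The answer to the opening question is a 3.5 kcal/mol barrier. A single starting conformer stands behind the barrier. The end lies 17.0 kcal/mol below the start, and the step carries a return barrier of 20.5 kcal/mol.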